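As drawn in `C[CH2:7][OH:9].C[C@H](C(F)(F)F)[CH:2]=[O:4]>>C[CH:7]=[O:9].C[C@H](C(F)(F)F)[CH2:2][OH:4]`, a methyl group sits on the reacting carbon C7 of the alcohol, and the aldehyde carbon C2 of its partner is joined to a stereocentre that carries a methyl group, a trifluoromethyl group and a hydrogen. The step drawn here, read from left to right, is an uncatalysed transfer of two hydrogens from an alcohol to a carbonyl group. The alcohol `C[CH2:7][OH:9]` is ethanol: C7 bears O9, H7 and a second hydrogen, and O9 bears H9. In the aldehyde `C[C@@H]([CH:2]=[O:4])C(F)(F)F`, C2 is double-bonded to O4 and carries one hydrogen. H7 passes from C7 to C2: the H7-C7 bond breaks and the H7-C2 bond forms. H9 passes from O9 to O4: the O9-H9 bond breaks and the H9-O4 bond forms. C7-O9 rises to a double bond, and C2-O4 drops to a single bond. The products are acetaldehyde, `C[CH:7]=[O:9]`, in which C7 carries the methyl group and one hydrogen, and the alcohol `C[C@@H]([CH2:2][OH:4])C(F)(F)F`, in which C2 carries the former H7, a second hydrogen and O4, with the former H9 on O4. No structure was relaxed in a solvent model: each such model acts on the gas-phase geometries as they are; the barriers told here are electronic energies, all at B3LYP-D3(BJ)/def2-SVP; every barrier is taken from the separated molecules. This step's barrier is 18.7 kcal/mol in a conductor-like polarizable continuum model of acetonitrile and 17.9 kcal/mol in the SMD (solvation model based on density) continuum model of acetonitrile: the change of model shifts the barrier by -0.8 kcal/mol. Across the 249 steps counted in this class, the barrier shifts by a median of -0.8 kcal/mol, in eight of ten steps by -1.0 kcal/mol to -0.5 kcal/mol; this step is one of the counted; it lies within that span. As for a further step of this class, the estimate of the barrier in the SMD model of acetonitrile is the value in the conductor-like model of acetonitrile less 0.8 kcal/mol, plus or minus 0.3 kcal/mol, the span's greatest distance from the median; no error of a continuum model is in that margin, only the spread of the shift. For the step at hand, 18.7 kcal/mol less 0.8 kcal/mol gives 17.9 kcal/mol, the very value computed in the SMD model of acetonitrile, to the tenth; without the 0.8 kcal/mol of the rule the gap is 0.8 kcal/mol. On the same geometries the more reliable ωB97M-V/def2-TZVP puts this step's gas-phase barrier 9.2 kcal/mol higher than B3LYP-D3(BJ)/def2-SVP does.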